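`COC(=O)c1ccc([C:6](=[O:9])[SiH3:8])cc1`

Si8-O9 and Si8-C6 are the two bonds at stake in `COC(=O)c1ccc([C:6](=[O:9])[SiH3:8])cc1>>COC(=O)c1ccc([C:6][O:9][SiH3:8])cc1`. The starting molecule is an acylsilane built on a benzene ring. C6 is its carbonyl carbon, with a double bond to O9, a single bond to Si8 and a single bond to a ring carbon. Si8 carries three hydrogens, and C6 is its one other neighbour. O9 has C6 as its one partner at the start and stands next to Si8 across C6. The ring has two substituents, set para to each other. One is the acylsilane carbon C6. The other is a methyl ester group, whose carbonyl carbon is bonded to the ring and whose second oxygen carries the methyl group. In the reaction, silicon moves from carbon to oxygen: Si8-O9 forms, Si8-C6 breaks, and C6-O9 drops to a single bond. The product is a carbene. C6 now bears two groups, the ring and O9, and O9 now bears C6 and Si8.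

As drawn, this reaction is a 1,2-shift of silicon from carbon to oxygen in an acylsilane; a card (the numbers of one class's reactions, counted together) of that class is counted over 48 such reactions that we have computed ourselves; without exception they start from an acylsilane with three hydrogens or three methyl groups on silicon, or an acetylsilane with two hydrogens and a carbon group on silicon. Measured from the minimum at the reactant end of the path, every barrier here is an electronic energy at ωB97M-V/def2-TZVP//B3LYP-D3(BJ)/def2-SVP in the gas phase. With 29.3 kcal/mol as their median, eight of ten of the card's barriers fall between 27.7 kcal/mol and 30.5 kcal/mol. How far the median of the others carries as an estimate, the members show: left out in turn and given it, they are missed by 0.9 kcal/mol on the mean; for 85% of them it lies within two kcal/mol. For this reaction the estimate, the median of the other members, is 29.3 kcal/mol. Computed for this reaction itself, the barrier is 28.8 kcal/mol. Against the card's middle eight tenths this barrier lies inside the span. 0.5 kcal/mol too high: so the estimate came out, a miss smaller than the card's mean error of 0.9 kcal/mol. At the saddle point, for Si8-O9 eight of ten of the card's reactions have 1.81 Å to 1.89 Å, the card estimates 1.84 Å, and the calculation gives 1.82 Å; for Si8-C6 eight of ten of the card's reactions have 2.04 Å to 2.09 Å, the card estimates 2.06 Å, and the calculation gives 2.06 Å.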